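What could the forecaster see? The drawn reaction, `COC[S@:5](C)=O.C[C:3](=[O:7])[O:6][OH:1]>>COC[S@:5](C)(=O)=[O:1].C[C:3]([OH:7])=[O:6]`, with its named atoms, the bonds that change, the level and the medium. What it could not see was any number of the calculation.

The step drawn here, read from left to right, is an oxidation of a sulfoxide to a sulfone by a peracid.

Partner A is `COC[S@:5](C)=O`, which bears S5, and partner B is `C[C:3](=[O:7])[O:6][OH:1]`, which bears O1, C3, O6, O7 and H1. In partner B, O1 is bonded to O6 and H1, O6 to C3, and C3 to the carbonyl oxygen O7. As drawn, S5-O1 and H1-O7 form, while O1-O6 and O1-H1 break. O6-C3 gains double-bond character and C3-O7 drops to a single bond.

How high should the barrier be? The forecaster reasoned that S5 would attack O1 along the line of the weak oxygen-oxygen bond. The forecaster argued that a sulfur already oxidised once would be a weaker nucleophile than a thioether. That should raise the barrier above that of a simple sulfide oxidation. From the structures alone the forecaster guessed a figure for it.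

How long should the bonds to the proton be at the transition state? The proton was expected to follow the oxygen transfer and not lead it. O1-H1 should stay close to its normal length with a slight stretch, and H1-O7 should still be a long contact.

What should the transition state look like overall? The oxygen-oxygen bond should be strongly stretched and the sulfur-oxygen bond partly made. The proton shift should have barely started. The forecaster concluded that these features would add up to a central transition state.

Now the climb itself. For the energies that come here, unless something else is named, an energy here is an electronic energy at ωB97M-V/def2-TZVP on geometries from B3LYP-D3(BJ)/def2-SVP in the gas phase, and a barrier is counted from the separated molecules. Between the two sides of the step lies a -71.7 kcal/mol reaction energy in electronic energy between the separate, relaxed molecules of the two sides at ωB97M-V/def2-TZVP//B3LYP-D3(BJ)/def2-SVP in the gas phase. A first figure for the climb is a 4.7 kcal/mol barrier in electronic energy above the separated molecules at B3LYP-D3(BJ)/def2-SVP in the gas phase. The second figure is a 17.7 kcal/mol barrier in electronic energy above the separated molecules at ωB97M-V/def2-TZVP//B3LYP-D3(BJ)/def2-SVP in the gas phase. The blind forecast of 19.0 kcal/mol for the barrier in electronic energy above the separated molecules at ωB97M-V/def2-TZVP//B3LYP-D3(BJ)/def2-SVP in the gas phase came out 1.3 kcal/mol too high, which counts as a hit.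

Where is the proton at the saddle point? The optimised structure has a single imaginary frequency of 327i cm-1, and the path has a single stage. The path opens with an O1-H1 distance of 0.99 Å at the reactant end of the path and reaches an O1-H1 distance of 1.00 Å at the transition state. The forecast of 1.02 Å for O1-H1 came out 0.02 Å too long, which counts as a hit.

Across to the carbonyl oxygen, the calculation has an H1-O7 distance of 1.68 Å. The forecast of 1.65 Å for H1-O7 came out 0.03 Å too short, which counts as a hit.

And the heavy atoms? The peroxide link goes from an O1-O6 distance of 1.43 Å at the reactant end of the path to an O1-O6 distance of 1.78 Å at the transition state. The new contact to sulfur stands at an S5-O1 distance of 2.15 Å, and the path closes with an S5-O1 distance of 1.49 Å at the product end of the path. In the imaginary mode, O1-O6 makes up 53% of the stretching of the four forming and breaking bonds in the imaginary mode, and S5-O1 makes up 44% of the stretching of the four forming and breaking bonds in the imaginary mode.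

How is the cost split between the partners? The electronic distortion energy of partner B at B3LYP-D3(BJ)/def2-SVP in the gas phase, 21.0 kcal/mol, is larger than that of partner A, 2.9 kcal/mol. Set against this is an electronic interaction energy of -19.3 kcal/mol between the two distorted partners at the transition state at B3LYP-D3(BJ)/def2-SVP in the gas phase. For the separate partners, the gap from the HOMO of partner B to the LUMO of partner A at B3LYP-D3(BJ)/def2-SVP, 8.4 eV, is larger than the gap from the HOMO of partner A to the LUMO of partner B at B3LYP-D3(BJ)/def2-SVP, 5.6 eV.

Which way does charge go? Here by bond order is meant the Wiberg bond order in the IAO basis, by charge the IAO charge, at B3LYP-D3(BJ)/def2-SVP. Partner A has given up 0.39 e of charge at the transition state, and partner B has taken up 0.39 e of charge at the transition state. On sulfur the calculation sets S5 with a charge of 1.01 e at the reactant end of the path beside S5 with a charge of 1.22 e at the transition state. On the departing oxygen O6 it sets O6 with a charge of -0.15 e at the reactant end of the path beside O6 with a charge of -0.33 e at the transition state.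

How far has each bond come at the saddle point? O1-O6 has covered 45% of the way to its product bond order, and S5-O1 has covered 28% of the way to its product bond order. On the proton's side, O1-H1 has covered 5% of the way to its product bond order, and H1-O7 has covered 13% of the way to its product bond order. The four forming and breaking bonds have made 23% of their change in bond order on average. The blind forecast that the transition state would be central does not hold: the saddle point is early.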